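In `O=[C:3]=[C:2](Cl)Cl.C[C:1]#[CH:9]>>C[C:1]1=[CH:9][C:3](=O)[C:2]1(Cl)Cl`, two chlorine atoms sit on C2 of the ketene, and C2 is doubly bonded to C3, which also carries the oxygen by a double bond. On the alkyne, a methyl group sits on C1, and the other end of the triple bond, C9, bears one hydrogen. As drawn, from left to right, this step is a [2+2] cycloaddition of a ketene with an alkyne to a cyclobutenone.

Neither carbon of the ketene bears a hydrogen, and C3 has no neighbours besides the oxygen and C2. The two ends of the alkyne differ, with the methyl group on one and the hydrogen on the other. The two carbons of the ketene differ as well, one bearing both chlorine atoms and the other the oxygen. So two pairings of these four carbons can be drawn, and the reaction as drawn shows one of them.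

In that pairing, the chlorine-bearing C2 meets the methyl-bearing C1, and the new bond C2-C1 forms. The oxygen-bearing C3 meets the hydrogen-bearing C9, and the new bond C3-C9 forms. C2-C3 drops to a single bond, and C9-C1 drops to a double bond. The carbon-oxygen double bond and the bonds to chlorine, to the methyl group and to hydrogen stay as drawn.

The product `C[C:1]1=[CH:9][C:3](=O)[C:2]1(Cl)Cl` holds a new four-membered ring made up of C1, C9, C3 and C2. In it, C2 bears the two chlorine atoms and stands between C3 and C1, C3 bears the oxygen, C1 the methyl group and C9 the hydrogen.

Barriers from the separated molecules, in electronic energy, in the gas phase, on geometries optimised at B3LYP-D3(BJ)/def2-SVP. This step's barrier is 9.2 kcal/mol at B3LYP-D3(BJ)/def2-SVP and 15.4 kcal/mol at ωB97M-V/def2-TZVP: it moves by +6.2 kcal/mol. The 51 steps of its class computed alike show +6.7 kcal/mol in the median for that change, eight of ten between +5.7 kcal/mol and +7.8 kcal/mol: this step lies inside that span. In eight of ten or more of these steps the class's median, added to the barrier at B3LYP-D3(BJ)/def2-SVP, gave the barrier at ωB97M-V/def2-TZVP to within 1.1 kcal/mol: on a next step of the class computed alike allow for that much. On this step itself 9.2 kcal/mol with the median added gives 15.9 kcal/mol, 0.5 kcal/mol from the 15.4 kcal/mol at ωB97M-V/def2-TZVP: within that allowance; without the median added the miss is 6.2 kcal/mol; this step is one of the 51 steps counted.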